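`C[C:8]1=[N+:9]([O-:4])CCC1.C[C:1]#[C:5]c1ccco1`

What happens to these two molecules, bond by bond, and how high is the pass between them?

Begin with the ring of five atoms in which the bonds change: C8, N9, O4, C1 and C5, labelled in `C[C:8]1=[N+:9]([O-:4])CCC1.C[C:1]#[C:5]c1ccco1>>C[C@@:8]12CCC[N:9]1[O:4][C:1](C)=[C:5]2c1ccco1`. The step drawn here, read from left to right, is a 1,3-dipolar cycloaddition of a nitrone to an alkyne.

Take the left side one molecule at a time. In `C[C:8]1=[N+:9]([O-:4])CCC1`, C8 is double-bonded to N9 and carries a methyl group. N9 bears a positive formal charge and holds O4, which bears a negative one. C8 and N9 also belong to a ring with three methylene groups. The second molecule, `C[C:1]#[C:5]c1ccco1`, has a triple bond between C1 and C5, with a methyl group on C1 and a furan ring on C5.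

Now read the right side, `C[C@@:8]12CCC[N:9]1[O:4][C:1](C)=[C:5]2c1ccco1`. C8-C5 forms and O4-C1 forms: two bonds form, and they close a new ring. C8-N9 drops to a single bond. C5-C1, drawn triple on the left, is drawn double on the right. The furan ring stays on C5, and the methyl group stays on C1. C8 now carries its methyl group, C5, N9 and a methylene group.

A word on conventions comes next: here the level is B3LYP-D3(BJ)/def2-SVP in the gas phase, energies are told in electronic energy and a barrier is measured from the complex of the two partners, save where something else is named. Likewise, bond orders are Wiberg bond orders in the IAO basis and charges are IAO charges.

The bonds to look at are C8-C5 and O4-C1: in the calculation, at 4% of the stretch of the path in which the bonds change, the electronic energy at B3LYP-D3(BJ)/def2-SVP in the gas phase is 10.7 kcal/mol above the complex of the two partners, with C8-C5 at 2.73 Å (bond order 0.05), O4-C1 at 2.46 Å (0.07).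

Where does the transition state lie? The transition state lies at 43% of the stretch of the path in which the bonds change.

What lengths do C8-C5 and O4-C1 have at that place? At 43% of the stretch of the path in which the bonds change, the electronic energy at B3LYP-D3(BJ)/def2-SVP in the gas phase is 18.9 kcal/mol above the complex of the two partners, with C8-C5 at 2.30 Å (bond order 0.29), O4-C1 at 2.00 Å (0.36).

How high is that transition state? It has an 18.9 kcal/mol barrier at B3LYP-D3(BJ)/def2-SVP in the gas phase, in electronic energy, above the complex of the two partners, and beside it a 21.0 kcal/mol barrier at ωB97M-V/def2-TZVP//B3LYP-D3(BJ)/def2-SVP in the gas phase, in electronic energy, above the complex of the two partners.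

How far have the two forming bonds come at the transition state? Early or late is judged here by the bond orders: on average the two forming bonds have come 31% of their way at the transition state (early under 40%, late over 60%), which makes it early; the place on the way, in per cent of the stretch, is a second measure. Along the path the bonds change in one stage.

Then C8-C5 and O4-C1 once more: at 98% of the stretch of the path in which the bonds change, the electronic energy at B3LYP-D3(BJ)/def2-SVP in the gas phase is 21.5 kcal/mol below the complex of the two partners, with C8-C5 at 1.64 Å (bond order 0.91), O4-C1 at 1.40 Å (1.02). The path goes on beyond the point at 98% of that stretch: the energy there is still 14.2 kcal/mol above the minimum at the product end of the path. The calculation gives a -35.7 kcal/mol reaction energy at B3LYP-D3(BJ)/def2-SVP in the gas phase, in electronic energy, between the minima at the two ends of the path.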